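Read the groups on and beside the reacting atoms straight off the drawing: `CC(C)[C:6]1=[CH:4][C@@H:5](C)[O:7][C:8](=O)[CH2:9]1>>CC(C)[C:6](/[CH:4]=[CH:5]\C)=[CH2:9].O=[C:8]=[O:7]`. The step drawn here, read from left to right, is a retro-hetero-Diels-Alder loss of carbon dioxide from a 3,6-dihydro-2-pyranone to a diene. C6 carries an isopropyl group and is doubly bonded to C4, which bears one hydrogen. C5 carries a methyl group and one hydrogen, is a stereocentre as drawn, and is bonded to the ring oxygen O7. C8 is the carbonyl carbon of the ester group: it holds O7, a carbonyl oxygen and the methylene carbon C9, and C9 in turn is joined to C6. The reactant is one six-membered ring of five carbons and one oxygen. The isopropyl and methyl groups stand outside that ring, on two carbons with C4 between them. Two ring bonds break, C9-C8 and C5-O7. These are the two bonds that tie the O7-C8 unit to the rest of the ring, so the ring opens and that unit leaves as carbon dioxide, with O7-C8 rising to a double bond. Every hydrogen stays on its carbon. In the carbon chain left behind, C9-C6 rises to a double bond, C4-C5 rises to a double bond, and C6-C4 drops to a single bond. C9 is now a terminal methylene, the isopropyl group stays on C6, and C5 has ceased to be a stereocentre, its methyl group drawn cis to C6 across the new double bond. Electronic energies in the gas phase, barriers from the reactant at its lowest located minimum; both levels on geometries from B3LYP-D3(BJ)/def2-SVP. Between M06-2X/def2-TZVP and ωB97M-V/def2-TZVP this step's barrier moves by -1.0 kcal/mol: from 48.2 kcal/mol to 47.2 kcal/mol. The class's own record, 476 steps computed alike: a median move of -1.4 kcal/mol, eight of ten from -1.8 kcal/mol to -0.9 kcal/mol: this step lies inside that span. What to allow for on a next step of this class computed alike: 0.5 kcal/mol around the barrier at M06-2X/def2-TZVP with the class's median added, as in eight of ten or more of these steps. For this step the sum is 46.8 kcal/mol and the barrier at ωB97M-V/def2-TZVP 47.2 kcal/mol: 0.4 kcal/mol apart, within the allowance.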